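At the reactant end of the path stands the open chain `C/[N:1]=[C:5](N)\[C:6](N)=[CH:8]\C`. Its reacting atoms run in the sequence N1, C5, C6, C8. N1 carries a methyl group and is drawn with a double bond to C5. C5 and C6 each bear an amino group and are joined by a single bond. C6 is drawn with a double bond to C8, and C8 holds a hydrogen and a methyl group. The product `C[N:1]1[C@@H:8](C)[C:6](N)=[C:5]1N` contains the same four atoms as a ring, so the two ends of the chain have been joined.

Reading one drawing against the other gives the list of changes. C8-N1 forms, and it is the only new bond. C6-C8 drops to a single bond. C5-C6 rises to a double bond. C5-N1 drops to a single bond. No atom leaves the molecule and no hydrogen moves. The reacting atoms form a ring of four atoms at the transition state, the same four that make up the ring of the product.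

Three things are left open by the drawings. How does the distance between the chain ends develop along the path? Where on the path does the transition state lie? How high is the barrier?

Two conventions come before any number. For the energies, energies are given in electronic energy at B3LYP-D3(BJ)/def2-SVP in the gas phase, unless something else is named, and a barrier is counted from the minimum at the reactant end of the path. For the electronic description, the bond orders are of Wiberg's kind, in the IAO basis and the charges are IAO charges.

As to the overall form, the path has a single stage. The quantity to watch is the separation of C8 and N1, and with it the bond order between them. The calculation gives a point on the way up: at 27% of the stretch of the path in which the bonds change the electronic energy at B3LYP-D3(BJ)/def2-SVP in the gas phase is 43.5 kcal/mol above the minimum at the reactant end of the path, with C8-N1 at 2.42 Å (bond order 0.18).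

The next matter is how the progress of the ring closure stands relative to the top of the profile. According to the calculation, C8-N1 reaches half of its change at 56% of the stretch of the path in which the bonds change. The calculation also locates the saddle point: the transition state lies at 62% of that stretch. On the classification of that position, judged by how far the bond changes have come, the transition state is central.

Beyond the saddle point, the same contact is to be looked at again, now close to the product end of the stretch. There the calculation finds that at 95% of the stretch of the path in which the bonds change the electronic energy at B3LYP-D3(BJ)/def2-SVP in the gas phase is 44.9 kcal/mol above the minimum at the reactant end of the path, with C8-N1 at 1.71 Å (bond order 0.87).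

What remains is the height of the top itself. For the path's own level the calculation gives a barrier of 56.5 kcal/mol in electronic energy above the minimum at the reactant end of the path at B3LYP-D3(BJ)/def2-SVP in the gas phase. A second treatment of the energy on the same geometries gives a barrier of 57.6 kcal/mol in electronic energy above the minimum at the reactant end of the path at ωB97M-V/def2-TZVP//B3LYP-D3(BJ)/def2-SVP in the gas phase.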